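Student: What happens, bond by bond, when these two molecules meet: `C1CO[B:7]([CH2:1][C:9]#[CH:3])O1.c1coc(C[CH:8]=[O:2])n1>>c1coc(C[C@@H:8]([CH:3]=[C:9]=[CH2:1])[O:2][B:7]2OCCO2)n1`?

Tutor: Let us begin with the drawing. Partner A is `[CH:3]#[C:9][CH2:1][B:7]1OCCO1`, which bears C1, C3, B7 and C9, and partner B is `[O:2]=[CH:8]Cc1ncco1`, which bears O2 and C8. In partner A, B7 sits in a ring of five atoms, bonded to two ring oxygens, and it also carries the methylene carbon C1. C1 is joined to C9, and C9 is triple-bonded to C3, the far end of the chain, which bears a hydrogen. In partner B, C8 is the carbonyl carbon, double-bonded to O2. It carries a hydrogen and a methylene group, and that methylene leads to a ring of five atoms holding one oxygen and one nitrogen.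

Now compare the two sides. As drawn, from left to right, this step is a propargylboration of an aldehyde, in which the far end of the triple bond takes the carbonyl carbon over a ring of six. Two bonds form, C3-C8 and B7-O2, and one breaks, C1-B7. The triple bond C3-C9 becomes a double bond, C9-C1 rises to a double bond, and O2-C8 drops to a single bond. That leaves three questions open. Do these changes happen in one stage or in several? Which bond has come furthest at the transition state? Which partner gives up charge to the other?

Take the path itself next: the path has a single stage. At the transition state, the atoms C3, C9, C1, B7, O2 and C8 form a ring of six. The optimised structure has 2.21 Å for C3-C8 and 1.55 Å for B7-O2 and 1.72 Å for C1-B7 at the transition state.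

How far has each bond come? By bond order is meant the Wiberg bond order in the IAO basis, by charge the IAO charge, at B3LYP-D3(BJ)/def2-SVP. B7-O2 has made 62% of its change in bond order at the transition state, C3-C8 has made 30% of its change in bond order, and C1-B7 has made 27% of its change in bond order. Of the two new bonds, B7-O2 is further along than C3-C8 at the transition state. As for the sequence, along the path B7-O2 changes before C1-B7. On average the three forming and breaking bonds stand at 40% of their change in bond order at the transition state, and this is an early transition state.

On the flow of charge, partner B has given up 0.12 e of charge at the transition state, and partner A has taken up 0.12 e of charge at the transition state. Among the frontier orbitals, the gap from the HOMO of partner A to the LUMO of partner B at B3LYP-D3(BJ)/def2-SVP, 5.9 eV, is smaller than the gap from the HOMO of partner B to the LUMO of partner A at B3LYP-D3(BJ)/def2-SVP, 7.7 eV.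

That brings us to the energies. Unless something else is named, an energy here is an electronic energy at ωB97M-V/def2-TZVP on geometries from B3LYP-D3(BJ)/def2-SVP in the gas phase and a barrier is counted from the complex of the two partners. What does it cost to bend each partner into shape? Here the electronic distortion energy of partner A at B3LYP-D3(BJ)/def2-SVP in the gas phase, 37.1 kcal/mol, is larger than that of partner B, 11.5 kcal/mol.

How high is the climb? The step faces a barrier that comes to 12.5 kcal/mol above the complex of the two partners, in electronic energy at ωB97M-V/def2-TZVP//B3LYP-D3(BJ)/def2-SVP in the gas phase. And where does it end? The calculation arrives at a reaction energy that comes to -34.6 kcal/mol between the minima at the two ends of the path, in electronic energy at ωB97M-V/def2-TZVP//B3LYP-D3(BJ)/def2-SVP in the gas phase.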